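Take the left side of the step, `Clc1ccccc1[C:3](=[O:5])[SiH3:7]`, and ask what sits on C3. Three groups do: O5 through a double bond, a silyl group through Si7, whose silicon carries three hydrogens, and a benzene ring with a chlorine atom on the ring carbon next to the one bonded to C3. Now read the right side: `Clc1ccccc1[C:3][O:5][SiH3:7]`.

The step drawn here, read from left to right, is a 1,2-shift of silicon from carbon to oxygen in an acylsilane.

Each side is a single neutral molecule, and you can check that the atoms are the same on both. Which bond is new on the product side? Si7-O5 forms, and O5, a terminal carbonyl oxygen on the left, becomes a bridge between C3 and Si7. Which bond is gone? Si7-C3 breaks, and C3 and Si7 share no bond on the right. What of the two atoms that stay joined? C3-O5 drops to a single bond as drawn. Now count the bonds at C3. The left side gives it three neighbours and four bonds; the right side gives it two neighbours and two bonds, one to O5 and one to the ring, with no hydrogen on it. What does that make the right-hand molecule? A carbene, with C3 as its divalent carbon and the silyl group on O5.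

For both reaction energies the reactant side's energy is taken off the product side's: a difference between the reactant and the product, each at its lowest located minimum; a single level serves throughout, B3LYP-D3(BJ)/def2-SVP in the gas phase, for geometries and harmonic frequencies too; in this class one molecule becomes another; each species counts as an ideal gas at 1 atm, 298.15 K. In electronic energy the reaction energy is 33.6 kcal/mol, in free energy 32.5 kcal/mol: this step's correction comes to -1.1 kcal/mol. The entropy term alone comes to -0.8 kcal/mol: as many molecules leave as entered, and what changes is mostly vibration; the remaining -0.3 kcal/mol of the correction comes from zero-point energy and thermal enthalpy. Leaving the class aside and counting all 14,077 computed steps in which one molecule becomes another, none larger than 26 non-hydrogen atoms, the middle one of the corrections is 0.0 kcal/mol; four in five stay between -1.7 kcal/mol and +2.8 kcal/mol; so a step of no known class is estimated by its electronic reaction energy unchanged, with 2.8 kcal/mol as the margin. In this class by itself 105 steps are counted: a median correction of -0.8 kcal/mol, with four in five from -1.5 kcal/mol to -0.1 kcal/mol; this step's own correction lies inside that range. With the class known, take 0.8 kcal/mol off a further step's electronic reaction energy to get the one in free energy, with a margin of 0.7 kcal/mol, that range's farthest reach from its median; the two margins come from how far the corrections scatter; the error of the level itself is in neither. This step by the coarser rule: 33.6 kcal/mol unchanged, against 32.5 kcal/mol from the calculation, a gap of 1.1 kcal/mol, inside that rule's margin of 2.8 kcal/mol. With the class known, 33.6 kcal/mol less 0.8 kcal/mol comes to 32.8 kcal/mol, which leaves 0.3 kcal/mol to the computed 32.5 kcal/mol, inside the class's margin of 0.7 kcal/mol; here the class's rule comes nearer.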